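How far does a barrier differ from level to level when the structures stay the same?

Let us begin with the drawing: `O=[N+]([O-])c1ccc([N:7]=[N+:1]=[N-:6])cc1.C[Se][CH:5]=[CH2:3]>>C[Se][C@@H:5]1[N:7](c2ccc([N+](=O)[O-])cc2)[N:1]=[N:6][CH2:3]1`. N7 is the azide nitrogen bonded to the phenyl ring, and that ring carries a nitro group at the para position. N6 is the terminal nitrogen of the azide, and N1 stands between the two. On the alkene, C5 carries a selenium atom, which in turn bears a methyl group, and C3 is a methylene end. Two bonds form, N7-C5 and N6-C3, and they close a ring of five atoms in the product, `C[Se][C@H:5]1[CH2:3][N:6]=[N:1][N:7]1c1ccc([N+](=O)[O-])cc1`. N7-N1 drops to a single bond, and C5-C3 drops to a single bond.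

The step drawn here, read from left to right, is a 1,3-dipolar cycloaddition of an azide to an alkene.

The saddle point and the minima on both sides were optimised at B3LYP-D3(BJ)/def2-SVP in gas phase. Each of the other levels here is a single point on those structures. That leaves three questions open. How high is the barrier at the geometry's own level? What does each of the other levels give? And which way does each of them differ from the geometry's own level, and by how much?

Let us take the energies in turn, and note that energies are given in electronic energy at B3LYP-D3(BJ)/def2-SVP in the gas phase and a barrier is counted from the separated molecules, unless something else is named. The geometry's own level gives a barrier that comes to 11.5 kcal/mol in electronic energy above the separated molecules at B3LYP-D3(BJ)/def2-SVP in the gas phase. The single points start with a barrier that comes to 20.0 kcal/mol in electronic energy above the separated molecules at B3LYP/def2-SVP//B3LYP-D3(BJ)/def2-SVP in the gas phase. The next two levels share a functional and differ in basis set. The first of them yields a barrier that comes to 16.4 kcal/mol in electronic energy above the separated molecules at M06-2X/6-31G(d)//B3LYP-D3(BJ)/def2-SVP in the gas phase. The second yields a barrier that comes to 21.6 kcal/mol in electronic energy above the separated molecules at M06-2X/def2-TZVP//B3LYP-D3(BJ)/def2-SVP in the gas phase. The last single point brings a barrier that comes to 17.0 kcal/mol in electronic energy above the separated molecules at ωB97X-D/def2-SVP//B3LYP-D3(BJ)/def2-SVP in the gas phase.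

Now look at the product side of the step, with the levels in the same order. The geometry's own level gives a reaction energy that comes to -30.9 kcal/mol in electronic energy between the separate, relaxed molecules of the two sides at B3LYP-D3(BJ)/def2-SVP in the gas phase. The first single point yields a reaction energy that comes to -21.7 kcal/mol in electronic energy between the separate, relaxed molecules of the two sides at B3LYP/def2-SVP//B3LYP-D3(BJ)/def2-SVP in the gas phase. The pair that shares a functional brings a reaction energy that comes to -37.5 kcal/mol in electronic energy between the separate, relaxed molecules of the two sides at M06-2X/6-31G(d)//B3LYP-D3(BJ)/def2-SVP in the gas phase, and then a reaction energy that comes to -29.5 kcal/mol in electronic energy between the separate, relaxed molecules of the two sides at M06-2X/def2-TZVP//B3LYP-D3(BJ)/def2-SVP in the gas phase. The last single point has a reaction energy that comes to -36.5 kcal/mol in electronic energy between the separate, relaxed molecules of the two sides at ωB97X-D/def2-SVP//B3LYP-D3(BJ)/def2-SVP in the gas phase.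

That brings us to the third question, the shifts of the barrier, level by level. For the first single point, set against B3LYP-D3(BJ)/def2-SVP, B3LYP/def2-SVP//B3LYP-D3(BJ)/def2-SVP raises the barrier, counted from the separated molecules, by 8.5 kcal/mol; both barriers are in electronic energy in the gas phase. For the first level of the pair, set against B3LYP-D3(BJ)/def2-SVP, M06-2X/6-31G(d)//B3LYP-D3(BJ)/def2-SVP raises the barrier, counted from the separated molecules, by 4.9 kcal/mol; both barriers are in electronic energy in the gas phase. For the second level of the pair, set against B3LYP-D3(BJ)/def2-SVP, M06-2X/def2-TZVP//B3LYP-D3(BJ)/def2-SVP raises the barrier, counted from the separated molecules, by 10.1 kcal/mol; both barriers are in electronic energy in the gas phase. And for the last single point, set against B3LYP-D3(BJ)/def2-SVP, ωB97X-D/def2-SVP//B3LYP-D3(BJ)/def2-SVP raises the barrier, counted from the separated molecules, by 5.5 kcal/mol; both barriers are in electronic energy in the gas phase.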